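Which bonds have to be made and broken in `[N-:7]=[N+:2]=[O:4].C=CCOC(=O)[CH:3]=[CH2:8]>>C=CCOC(=O)[C@@H:3]1[O:4][N:2]=[N:7][CH2:8]1`?

As drawn, from left to right, this step is a 1,3-dipolar cycloaddition of nitrous oxide to an alkene.

Two bonds form: O4-C3 and N7-C8. No bond between the reacting atoms breaks as drawn. O4-N2 drops to a single bond, and C3-C8 drops to a single bond. N7-N2 is drawn as a double bond on both sides of the arrow.

What is the three-atom partner? The molecule `[N-:7]=[N+:2]=[O:4]` is a chain of N7, N2 and O4, with N2 in the middle. The formal negative charge stands on N7 and the formal positive charge on N2. N7 and O4 are the two ends of the chain, and neither carries a substituent.

Which double bond of the other partner takes part? The molecule `C=CCOC(=O)[CH:3]=[CH2:8]` has two carbon-carbon double bonds. The one that reacts is C3-C8, joined directly to the carbonyl carbon of the ester group. The other belongs to the allyl group on the ester oxygen, and it stands unchanged in the product.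

What sits on the two reacting carbons? C3 bears one hydrogen and the ester group, so the carbonyl carbon is its direct neighbour. C8 is a methylene end, with two hydrogens and no other group.

Which end of the chain goes to which carbon? O4 goes to C3, the carbon with the ester group. N7 goes to C8, the methylene end.

What does the product look like? The molecule `C=CCOC(=O)[C@H:3]1[CH2:8][N:7]=[N:2][O:4]1` holds a ring of five atoms, running C3, O4, N2, N7, C8 and back to C3. No formal charge stands on any of its atoms. C3 keeps its hydrogen and the ester group and is drawn as a stereocentre, with O4 and C8 as its ring neighbours. C8 is now a ring methylene between C3 and N7. The allyl group stays outside the ring.

What lies between the two ends? At the saddle point the reacting atoms form a ring of five atoms, with the ester carbonyl group s-cis to the reacting C3-C8 double bond. The calculation followed the path from that point down to both ends. How far have the two forming bonds come there, and where does this step stand beside the others of its class?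

A bond's progress is the share made of its change in Wiberg bond order from end to end of the path; the energies, electronic, in the gas phase, at B3LYP-D3(BJ)/def2-SVP, count from the complex of the two partners. The step has a barrier of 27.1 kcal/mol and a reaction energy of -0.1 kcal/mol. At the saddle point O4-C3 measures 2.11 Å (bond order 0.32) and N7-C8 measures 1.92 Å (bond order 0.49). 42%: so far, on the mean, the two forming bonds have come at the saddle point; over 71 steps of the class, computed alike, the median is 42%, and the middle eight tenths run from 39% to 46%: this step lies inside that span. Up to a reaction energy of +0.9 kcal/mol, their median, these steps make up the half with the lower reaction energies, with saddle points at a median of 40%; the other half at 44%: in this class the bonds have come less far at the saddle points of the steps with the lower reaction energies; this step is of the half with the lower reaction energies. Beside two other classes computed alike, from the most downhill on, each with its median reaction energy and the median of how far the bonds have come at its saddle points: a 1,3-dipolar cycloaddition of an azomethine ylide to an alkene, 258 steps: -43.0 kcal/mol, 27%; a [2+2] cycloaddition of a ketene with a carbonyl compound to a beta-lactone, 342 steps: -30.7 kcal/mol, 34%; this step's class, 71 steps: +0.9 kcal/mol, 42%. At the more reliable ωB97M-V/def2-TZVP the median reaction energy for this step's class would be about -5 kcal/mol in place of +0.9 kcal/mol, so over half of the steps counted for it are downhill, not uphill.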